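`C[C:3](=[O:8])[O:6][C@H:7](C#N)[CH3:1]>>C[C:3]([OH:8])=[O:6].N#C[CH:7]=[CH2:1]`

`CN(C)C(=O)[C@H:7]([O:6][C:3](C)=[O:8])[CH3:1]>>C[C:3]([OH:8])=[O:6].CN(C)C(=O)[CH:7]=[CH2:1]`

Each of the two reactions drawn here, read from left to right, is an ester pyrolysis (syn elimination of an acid from a carboxylic or carbonic ester).

The single change between the two structures is the group on C7: the 1-cyanoethyl member carries a cyano group there, and the 1-(dimethylcarbamoyl)ethyl member carries a dimethylamide group, bonded to C7 through its carbonyl carbon. Each reactant is an acetate ester. In each, O6 links C3 to C7; C3 also bears the carbonyl oxygen O8 and a methyl group, and C7 also bears one hydrogen and the methyl carbon C1, which holds H1. In both reactions the bond H1-O8 forms, and the bonds H1-C1 and C7-O6 break. C1-C7 rises to a double bond, O6-C3 rises to a double bond, and C3-O8 drops to a single bond. At the transition state, the reacting atoms form a ring of six atoms. The changed group stands directly on C7, which is one of these reacting atoms, while none of the group's own atoms belongs to the ring. Both reactions give acetic acid. The second product is acrylonitrile for the 1-cyanoethyl member and the dimethylamide of acrylic acid for the 1-(dimethylcarbamoyl)ethyl member.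

Two barriers that lie 1.0 kcal/mol or less apart count as too close to call; the level B3LYP-D3(BJ)/def2-SVP and the gas phase hold for every barrier here; a barrier means, for both members, the height above the reactant at its lowest located minimum; both kinds of energy rest on the geometries computed at B3LYP-D3(BJ)/def2-SVP, and the harmonic frequencies are computed there too; the free energies are for 298.15 K, each molecule taken as an ideal gas at 1 atm.

The barriers in electronic energy are 47.2 kcal/mol for the 1-cyanoethyl member and 45.7 kcal/mol for the 1-(dimethylcarbamoyl)ethyl member, a gap of 1.5 kcal/mol with the 1-(dimethylcarbamoyl)ethyl member as the lower.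

In free energy, the 1-cyanoethyl member has a barrier of 42.6 kcal/mol and the 1-(dimethylcarbamoyl)ethyl member one of 41.4 kcal/mol: the 1-(dimethylcarbamoyl)ethyl member has the lower one, by 1.2 kcal/mol.

With the change of the kind of energy the 1-cyanoethyl member's barrier moves by -4.6 kcal/mol and the 1-(dimethylcarbamoyl)ethyl member's by -4.3 kcal/mol; the gap, the 1-(dimethylcarbamoyl)ethyl member's barrier less the 1-cyanoethyl member's, goes from -1.5 kcal/mol to -1.2 kcal/mol: a move of 0.3 kcal/mol.

Over 157 counted pairs, made of 169 reactions of this class, the median size of a barrier's move is 4.9 kcal/mol, that of a gap's move 0.4 kcal/mol; 1.1 kcal/mol or less holds for eight of ten gaps; the order that is called in electronic energy, in 105 pairs, stands in free energy in 98, is turned round in none and is too close to call in 7; the count holds this pair too.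

When a further pair of the class is taken up, the gap in electronic energy stands for the gap in free energy, give or take 1.1 kcal/mol in eight cases of ten; against a gap's 0.4 kcal/mol, a barrier's own median move is 4.9 kcal/mol: twice as much or more; the 1.1 kcal/mol comes from the spread of the gaps' moves and holds nothing of the error of the harmonic treatment.

This pair's own move of the gap, 0.3 kcal/mol, lies within the 1.1 kcal/mol of eight in ten; the pair's order holds: the 1-(dimethylcarbamoyl)ethyl member has the lower barrier in electronic energy and in free energy.

How often such an estimate holds was counted on some computed cases of the class; for further cases it may hold less often.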